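The bonds to be made and broken are named by the atom labels in the reaction `COc1ccc([N:3]=[N+:9]=[N-:5])cc1.C[C:7]1=[CH:4]C1>>COc1ccc([N:3]2[N:9]=[N:5][C@:7]3(C)C[C@H:4]23)cc1`. As drawn, from left to right, this step is a 1,3-dipolar cycloaddition of an azide to an alkene. Two bonds have to be made: N3-C4 and N5-C7. Among the bonds already present, N3-N9 drops to a single bond and C4-C7 drops to a single bond, and the drawn structures show neither of them breaking outright. N9-N5 is drawn as a double bond on both sides of the arrow.

The azide `COc1ccc([N:3]=[N+:9]=[N-:5])cc1` is a chain of three nitrogen atoms attached to a benzene ring. N3 is the atom bonded to the ring, N9 is the central atom with the formal positive charge, and N5 is the terminal atom with the formal negative charge. The benzene ring carries a methoxy group para to N3. The alkene `C[C:7]1=[CH:4]C1` is a three-membered carbon ring with its double bond between C7 and C4. The third ring atom is an unlabelled methylene carbon, bonded to both C4 and C7. C7 bears a methyl group and C4 bears one hydrogen, so the two ends of the double bond differ as drawn. N5 is joined to the methyl-bearing C7, and N3 to the hydrogen-bearing C4.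

In the product `COc1ccc([N:3]2[N:9]=[N:5][C@:7]3(C)C[C@H:4]23)cc1`, a new five-membered ring runs through N3, N9, N5, C7 and C4 and shares the C4-C7 bond with the three-membered ring. N3 now bears the aryl group, N9 and C4, both formal charges are gone, and C4 and C7 are drawn as stereocentres.

Both barriers are electronic energies in the gas phase, counted from the separated molecules, on geometries from B3LYP-D3(BJ)/def2-SVP. 10.4 kcal/mol at B3LYP-D3(BJ)/def2-SVP, 13.4 kcal/mol at B3LYP-D3(BJ)/def2-TZVP: this step's barrier moves by +3.0 kcal/mol between the two. For that change the class's median is +4.2 kcal/mol over 443 steps computed alike; eight of ten lie between +3.4 kcal/mol and +5.3 kcal/mol; this step lies under the lower end of that span. For a next step of this class computed alike: add the class's median to the barrier at B3LYP-D3(BJ)/def2-SVP and allow for 1.1 kcal/mol: so near the sum came to the barrier at B3LYP-D3(BJ)/def2-TZVP in eight of ten or more of these steps. For this step the sum is 14.6 kcal/mol and the barrier at B3LYP-D3(BJ)/def2-TZVP 13.4 kcal/mol: 1.2 kcal/mol apart, outside the allowance.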